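`C[C:3]#[N+:1][O-:9].[CH2:7]=[S:6]>>C[C:3]1=[N:1][O:9][CH2:7][S:6]1`

`C[C:3]#[N+:1][O-:9].C[CH:7]=[S:6]>>C[C:3]1=[N:1][O:9][C@@H:7](C)[S:6]1`

The pair shown is made of two reactions of a single class: each time, from left to right as drawn, a 1,3-dipolar cycloaddition of a nitrile oxide to a thiocarbonyl group.

Both the hydrogen member and the methyl member start from the same nitrile oxide: a methyl group on C3, C3 triple-bonded to N1, which carries the plus charge, and N1 bonded to O9, which carries the minus charge. Its partner on the left-hand side has a double bond between C7 and S6. On the right-hand side of each reaction stands one neutral molecule, a five-membered ring running C3, N1, O9, C7, S6. That ring has two bonds the left-hand side lacks: C3-S6 and O9-C7. No pair of atoms comes apart: C3-N1 drops to a double bond and S6-C7 drops to a single bond. The one group that changes sits on C7, an atom whose bonds change. On the left-hand side, C7 of the hydrogen member carries two hydrogens, and C7 of the methyl member carries one hydrogen and one methyl group. On the right-hand side, the group stands on that same atom, now the ring carbon between O9 and S6.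

At neither level is a structure relaxed again: reactants and products stand as optimised at B3LYP-D3(BJ)/def2-SVP; both reaction energies are defined alike: the difference between the separate, relaxed molecules of the two sides, with the left-hand side subtracted; lower means further towards the negative; at 1.0 kcal/mol or less apart, two reaction energies are too close to call; the reaction energies compared are electronic ones, for the gas phase.

At B3LYP-D3(BJ)/def2-SVP the reaction energy of the hydrogen member is -43.1 kcal/mol and that of the methyl member -41.8 kcal/mol: a difference of 1.3 kcal/mol, and the hydrogen member lies lower.

The hydrogen member's reaction energy at B3LYP-D3(BJ)/def2-TZVP amounts to -42.2 kcal/mol, the methyl member's to -40.0 kcal/mol, so that the hydrogen member lies 2.2 kcal/mol lower.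

Run the methyl member's reaction forwards and the hydrogen member's backwards, on paper: the energy of that exchange is the methyl member's reaction energy less the hydrogen member's.

Putting B3LYP-D3(BJ)/def2-TZVP in place of B3LYP-D3(BJ)/def2-SVP shifts the hydrogen member's reaction energy by +0.9 kcal/mol and the methyl member's by +1.8 kcal/mol; the difference was +1.3 kcal/mol and becomes +2.2 kcal/mol: a change of 0.9 kcal/mol.

The count for this class covers 83 pairs built from 59 reactions: the median shift of a reaction energy is 2.0 kcal/mol in size, the median change of a difference 0.5 kcal/mol; eight in ten differences change by 0.8 kcal/mol or less; a lower member is named at B3LYP-D3(BJ)/def2-SVP in 55 pairs; at B3LYP-D3(BJ)/def2-TZVP that member stays lower in 50, gives way in none, and the call is too close in 5; the pairs counted for the class include this pair.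

Looking ahead to the next pair of this class, the difference at B3LYP-D3(BJ)/def2-TZVP can be put equal to the one at B3LYP-D3(BJ)/def2-SVP, a rule that is off by 0.8 kcal/mol or less eight times out of ten; in 50 of the 55 ranked pairs the lower member stays the same; a difference changes by 0.5 kcal/mol in the median, a reaction energy on its own shifts by 2.0 kcal/mol: at least twice as much; the accuracy of either level is not what these counts test.

The rule, applied to this pair, misses by 0.9 kcal/mol, outside the 0.8 kcal/mol allowed; the hydrogen member stays the lower member, at B3LYP-D3(BJ)/def2-SVP and at B3LYP-D3(BJ)/def2-TZVP.

How often such an estimate holds was counted on some computed cases of the class; for further cases it may hold less often.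

With the geometries unchanged, a better level, ωB97M-V/def2-TZVP, gives reaction energies of -50.2 kcal/mol for the hydrogen member and -48.8 kcal/mol for the methyl member.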